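`Cl[C:2]#[N+:6][O-:3].C[C@H](Br)[CH:7]=[O:5]`

A chlorine sits directly on C2 of the nitrile oxide `Cl[C:2]#[N+:6][O-:3]`. Apart from that chlorine, C2 is joined to N6 alone, by a triple bond. N6 carries the formal positive charge, and O3, at the end of the chain, carries the formal negative one. The partner is the aldehyde `C[C@H](Br)[CH:7]=[O:5]`, in which C7 bears a hydrogen and a double bond to O5, with a stereocentre carrying bromine and a methyl group right next door. The reaction as drawn is `Cl[C:2]#[N+:6][O-:3].C[C@H](Br)[CH:7]=[O:5]>>C[C@H](Br)[C@H:7]1[O:3][N:6]=[C:2](Cl)[O:5]1`. As drawn, from left to right, this step is a 1,3-dipolar cycloaddition of a nitrile oxide to a carbonyl group.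

Reading across the arrow, two bonds form, and both link the two molecules. C2-O5 joins the chlorine-bearing carbon of the nitrile oxide to the aldehyde oxygen. O3-C7 joins the negatively charged oxygen end to the aldehyde carbon. C2-N6 goes from the triple bond drawn to a double bond, and O5-C7 drops to a single bond. The formal charges on N6 and O3 are gone in the drawn product, which is neutral at every atom. What is new there is a five-membered ring holding two oxygens and one nitrogen. C2 now bears the chlorine, O5 and a double bond to N6. C7 now bears its hydrogen, O3, O5 and the bromine-bearing side chain, and it is drawn as a new stereocentre. No bond at the bromine-bearing carbon changes, and the chlorine stays on C2.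

Barriers from the separated molecules, in electronic energy, in the gas phase, on geometries optimised at B3LYP-D3(BJ)/def2-SVP. 5.3 kcal/mol at B3LYP-D3(BJ)/def2-SVP, 7.6 kcal/mol at ωB97M-V/def2-TZVP: this step's barrier moves by +2.3 kcal/mol between the two. The class's own record, 42 steps computed alike: a median move of +2.0 kcal/mol, eight of ten from +1.5 kcal/mol to +2.7 kcal/mol: this step lies inside that span. The barrier at B3LYP-D3(BJ)/def2-SVP with the class's median added came within 0.7 kcal/mol of the barrier at ωB97M-V/def2-TZVP in eight of ten or more of these steps: allow for as much on a next step of the class. For this step the sum is 7.3 kcal/mol and the barrier at ωB97M-V/def2-TZVP 7.6 kcal/mol: 0.3 kcal/mol apart, within the allowance; taken as it is, the barrier at B3LYP-D3(BJ)/def2-SVP misses that at ωB97M-V/def2-TZVP by 2.3 kcal/mol; this step is itself among the 42 steps counted.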